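Question: what does this step do to the bonds of its two reactants, atom by atom?

In `C[C:9](=[O:3])[C:10](c1ccncc1)=[C:6]=[O:7]`, C9 carries a methyl group and the carbonyl oxygen O3. Its neighbour C10 carries a pyridine ring, joined through the ring carbon opposite the nitrogen, and is double-bonded to the ketene carbon C6, which is double-bonded to O7. In `C[C:8]#[CH:2]`, which is propyne, C8 carries a methyl group and C2 carries a hydrogen, and a triple bond joins these two carbons. The product is one molecule, `C[c:9]1[o:3][cH:2][c:8](C)[c:6](=[O:7])[c:10]1-c1ccncc1`, a six-membered ring with one oxygen in it. As drawn, from left to right, this step is a [4+2] cycloaddition of an alpha-oxoketene with an alkyne to a 4H-pyran-4-one.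

Two bonds are new on the product side. O3-C2 forms between the carbonyl oxygen of the oxoketene and the hydrogen-bearing end of the alkyne. C6-C8 forms between the ketene carbon and the methyl-bearing end of the alkyne. Four of the ring atoms, O3, C9, C10 and C6, come from the oxoketene, and two, C2 and C8, come from propyne. No bond breaks outright; what is gone are multiple bonds. O3-C9 drops to a single bond, and C10-C6 drops to a single bond. C2-C8, triple in propyne, is a ring double bond in the product. C9-C10, single in the oxoketene, rises to a double bond. The ketene carbon C6 becomes the ring carbonyl carbon, bonded to C8, C10 and O7.

A reaction energy is the difference between the separate, relaxed molecules of the two sides; the comparison is of electronic energies in the gas phase; both levels are run on one set of geometries, from B3LYP-D3(BJ)/def2-SVP. For this step the calculation gives a reaction energy of -56.9 kcal/mol at B3LYP/def2-SVP and of -63.8 kcal/mol at B3LYP-D3(BJ)/def2-SVP; that is a shift of -6.9 kcal/mol. Over 277 counted steps of this class, the median shift is -6.0 kcal/mol and eight of ten fall between -7.2 kcal/mol and -4.8 kcal/mol; among those counted, this step lies inside that span. For a further step of this class, its reaction energy at B3LYP/def2-SVP less 6.0 kcal/mol stands for the one at B3LYP-D3(BJ)/def2-SVP, usually to within 1.2 kcal/mol, that span's farthest reach from its median; what the margin covers is the shift's spread among the counted steps, not the error of either level. Worked on this step, -56.9 kcal/mol less 6.0 kcal/mol makes -62.9 kcal/mol; at B3LYP-D3(BJ)/def2-SVP the calculation gives -63.8 kcal/mol, 0.9 kcal/mol away, inside the margin.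

How often such an estimate holds was counted on some computed cases of the class; for further cases it may hold less often.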